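Student: How do I work out what this rearrangement costs, and which of its two nitrogen-nitrogen bonds has changed further at the saddle point?

Here is the problem as it is set. Consider `C=[N:6][N:7](O)/[C:8](N)=[N:9]/C>>C=[N:6][N:9](C)/[C:8](N)=[N:7]\O`. Barriers are counted from the reactant as the data set optimised it on its own; unless something else is named they are given in electronic energy, in the gas phase, at B3LYP-D3/TZVP. The energies are the RGD1 data set's own, at B3LYP-D3/TZVP; the set assigned the saddle point to this reaction with a trained classifier and reports no path followed from it at a DFT level; bond orders and charges are ours, at B3LYP-D3(BJ)/def2-SVP on the data set's geometries. How high is the barrier, and which of the two bonds, N7-N6 or N6-N9, is further along at the transition state?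

Let us read the structures. In the reactant, N6 belongs to a methyleneamino group and is bonded to N7, which also carries a hydroxyl group and is bonded to C8. C8 carries an amino group and is doubly bonded to N9, which bears a methyl group. In the product, N6 is bonded to N9. So N7-N6 breaks and N6-N9 forms. N7-C8 rises to a double bond, and C8-N9 drops to a single bond. The atoms N6, N7, C8 and N9 make up a ring of four atoms at the saddle point, with one molecule on each side of the equation.

What would one expect for the height? The forecaster reasoned that the lone pair on N6 could reach toward N9 while the pi density of the amidine unit reorganises, so that this shift should be more forgiving than that of a saturated group. It reasoned that the four-membered arrangement would distort the bonding angles badly, and that the nitrogen-nitrogen single bond to be broken should not be especially weak, though this last premise is probably mistaken, since such bonds are generally weak. The forecaster thought that the hydroxyl group would make N7 a reasonable leaving nitrogen, and that the amino group on C8 would help to support partial charges. From this it expected a barrier somewhat below that of a bare shift of this kind.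

For this reaction the calculation gives a barrier in electronic energy at B3LYP-D3/TZVP in the gas phase (above the reactant as the data set optimised it on its own) that comes to 74.1 kcal/mol. On the height: the blind forecast of 37.0 kcal/mol for the barrier in electronic energy at B3LYP-D3/TZVP in the gas phase (above the reactant as the data set optimised it on its own) lies 37.1 kcal/mol under the calculated value. The two sides of the equation are set against each other by a -2.0 kcal/mol reaction energy in electronic energy at B3LYP-D3/TZVP in the gas phase (between the molecules of the two sides, each as the data set optimised it on its own). For the way back the calculation gives a 76.1 kcal/mol reverse barrier in electronic energy at B3LYP-D3/TZVP in the gas phase (above the product as the data set optimised it on its own).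

Now the geometry. The forecaster expected both partial nitrogen-nitrogen bonds to be stretched to roughly the same degree, since it judged the two sides to be close in energy. It expected the breaking bond to be slightly the shorter, because the hydroxyl-bearing N7 was thought to grip N6 a little more tightly.

The calculated saddle point shows lengths of 2.15 Å for N6-N9 and 2.10 Å for N7-N6 at the transition state. On the forming bond: the forecast of 2.02 Å for N6-N9 is 0.13 Å shorter than the calculated value and counts as a hit. On the breaking bond: the forecast of 1.90 Å for N7-N6 is 0.20 Å shorter than the calculated value.

Lengths alone leave the second question open, and bond orders are the tool for it. A word on what they mean here: bond orders are Wiberg bond orders in the IAO basis and charges are IAO charges, at B3LYP-D3(BJ)/def2-SVP on the data set's geometries. The calculation gives an N6-N9 bond order of 0.39 at the transition state and an N7-N6 bond order of 0.40. In the amidine unit it gives an N7-C8 bond order of 1.35 and a C8-N9 bond order of 1.40. On how far each nitrogen-nitrogen bond has come: N6-N9 has made 34% of its change in bond order, and N7-N6 has made 64% of its change in bond order.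

The answer: a barrier of 74.1 kcal/mol in electronic energy at B3LYP-D3/TZVP in the gas phase (above the reactant as the data set optimised it on its own); N7-N6 further along than N6-N9 at the transition state.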